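Which bonds have to be made and broken in `COc1ccc([C:2]#[N+:5][CH2-:1])cc1.NC(=O)[CH:8]=[CH2:4]>>COc1ccc([C:2]2=[N:5][CH2:1][CH2:4][C@@H:8]2C(N)=O)cc1`?

Two bonds have to be made, C2-C8 and C1-C4, and the alkene bond C8-C4 drops to a single bond. The step drawn here, read from left to right, is a 1,3-dipolar cycloaddition of a nitrile ylide to an alkene.

Take the partners one at a time. The nitrile ylide `[CH2-:1][N+:5]#[C:2]c1ccc(OC)cc1` holds a chain of three heavy atoms: C2, N5 and C1. C2 carries the para-methoxyphenyl ring and is joined by a triple bond to N5, which bears the positive charge as drawn. N5 is joined by a single bond to C1, a methylene carbon that bears the negative charge as drawn. The two ends of that chain are the carbons that take up the new bonds.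

The other molecule, `[CH2:4]=[CH:8]C(N)=O`, is acrylamide. C4 is the unsubstituted methylene end of its alkene, and C8, the other end, bears one hydrogen and the primary amide group. The labels say which end goes to which: C2, the aryl-bearing end of the ylide, meets C8, the amide-bearing end of the alkene, and C1 meets C4. No bond has to be broken outright, as each reacting atom keeps the neighbours it starts with.

The product `COc1ccc([C:2]2=[N:5][CH2:1][CH2:4][C@@H:8]2C(N)=O)cc1` has a new five-membered ring made of C2, N5, C1, C4 and C8, and its formal charges are gone. The carbon-nitrogen triple bond of the ylide is now a carbon-nitrogen double bond in the ring, C2 keeps the aryl group, and C8 is now a stereocentre bearing the amide group, with the configuration as drawn.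

Both barriers are electronic energies in the gas phase, counted from the complex of the two partners, on geometries from B3LYP-D3(BJ)/def2-SVP. From the separated molecules this step's barrier at B3LYP-D3(BJ)/def2-SVP reads -3.4 kcal/mol: the minus sign means that the saddle point lies below them; they first bind to a complex 6.0 kcal/mol below them, and from that complex the barriers here are counted. One caution: in a basis of this size each partner borrows the other's basis functions once the two are close, which lowers the complex and the transition state by a few kcal/mol against the separated molecules (basis-set superposition). 2.6 kcal/mol at B3LYP-D3(BJ)/def2-SVP, 2.9 kcal/mol at B3LYP-D3(BJ)/def2-TZVP: this step's barrier moves by +0.3 kcal/mol between the two. For that change the class's median is +0.3 kcal/mol over 193 steps computed alike; eight of ten lie between -0.3 kcal/mol and +0.7 kcal/mol; this step lies inside that span. A small median move, +0.3 kcal/mol: what counts on a next step of this class computed alike is the allowance, 0.6 kcal/mol around the barrier at B3LYP-D3(BJ)/def2-SVP with the median added: it held in eight of ten or more of these steps. For this step the sum is 2.9 kcal/mol and the barrier at B3LYP-D3(BJ)/def2-TZVP 2.9 kcal/mol: 0.0 kcal/mol apart, within the allowance; without the median added the miss is 0.3 kcal/mol; this step is one of the 193 steps counted.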